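`CC(=O)/[CH:8]=[N+:9](/C)[O-:6].CS(=O)(=O)[C:4]#[N:1]`

The ring in which the bonds change has five atoms, C8, N9, O6, C4 and N1, and the reaction as drawn is `CC(=O)/[CH:8]=[N+:9](/C)[O-:6].CS(=O)(=O)[C:4]#[N:1]>>CC(=O)[C@@H:8]1[N:9](C)[O:6][C:4](S(C)(=O)=O)=[N:1]1`. The step drawn here, read from left to right, is a 1,3-dipolar cycloaddition of a nitrone to a cyano group.

On the left stand two molecules. In the first, C8 carries a carbonyl group that takes no part in the bond changes and is doubly bonded to N9, which bears a methyl group and a formal positive charge, while O6 bears a formal negative charge. In the second, C4 is triply bonded to N1 and carries a methylsulfonyl group. On the right, C8-N1 and O6-C4 are new bonds, and C8-N9 drops to a single bond. N1-C4 is drawn as a double bond in the product, whose ring holds both new bonds. The saddle point between the two sides is s-cis, with the oxygen of that carbonyl group on the same side of its bond to C8 as the double bond C8-N9.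

How high does this saddle point lie, and what does that height depend on? A height needs a convention: unless something else is named, an energy here is an electronic energy at ωB97M-V/def2-TZVP on geometries from B3LYP-D3(BJ)/def2-SVP in the gas phase and a barrier is counted from the separated molecules. On that convention, the calculation arrives at a barrier that comes to 8.6 kcal/mol in electronic energy above the separated molecules at ωB97M-V/def2-TZVP//B3LYP-D3(BJ)/def2-SVP in the gas phase.

What happens to this number when the method alone is exchanged? Level after level on the same structures (the saddle point and the minima on both sides, from B3LYP-D3(BJ)/def2-SVP), the barrier in electronic energy above the separated molecules in the gas phase reads 5.0 kcal/mol at B3LYP-D3(BJ)/def2-SVP, 6.2 kcal/mol at M06-2X/6-311+G(d,p), 2.9 kcal/mol at PBE0-D3(BJ)/def2-SVP, 7.9 kcal/mol at PBE0-D3(BJ)/def2-TZVP and 8.6 kcal/mol at ωB97M-V/def2-TZVP. The level that supplied the geometries makes a natural reference for each comparison. Going from B3LYP-D3(BJ)/def2-SVP to M06-2X/6-311+G(d,p)//B3LYP-D3(BJ)/def2-SVP, in electronic energy in the gas phase, raises the barrier, counted from the separated molecules, by 1.2 kcal/mol. In the next comparison, going from B3LYP-D3(BJ)/def2-SVP to PBE0-D3(BJ)/def2-SVP//B3LYP-D3(BJ)/def2-SVP, in electronic energy in the gas phase, lowers the barrier, counted from the separated molecules, by 2.1 kcal/mol. With that same functional on the other basis set, going from B3LYP-D3(BJ)/def2-SVP to PBE0-D3(BJ)/def2-TZVP//B3LYP-D3(BJ)/def2-SVP, in electronic energy in the gas phase, raises the barrier, counted from the separated molecules, by 2.9 kcal/mol.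

Where does the step lead once the ring has closed? The path ends with a -13.3 kcal/mol reaction energy in electronic energy between the minima at the two ends of the path at B3LYP-D3(BJ)/def2-SVP in the gas phase. It also ends with a -19.0 kcal/mol reaction energy in electronic energy between the minima at the two ends of the path at ωB97M-V/def2-TZVP//B3LYP-D3(BJ)/def2-SVP in the gas phase.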